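Two bonds have to change in `Fc1cccc(C[S:5][O:2][CH2:9][C:6]#[CH:7])c1>>Fc1cccc(C[S@:5]([CH:7]=[C:6]=[CH2:9])=[O:2])c1`: C7-S5 forms and C9-O2 breaks. The step drawn here, read from left to right, is a [2,3]-sigmatropic rearrangement of a propargylic sulfenate to an allenyl sulfoxide.

In the reactant, S5 carries the fluorobenzyl group and is joined to O2 by a single bond. O2 is bonded to the methylene carbon C9, C9 to C6, and C6 to the terminal carbon C7 by a triple bond. The new bond thus joins the sulfur to the terminal alkyne carbon, and the bond that is lost links the oxygen to the methylene carbon. Other bonds of the chain are drawn differently on the two sides. C6-C9 rises to a double bond, O2-S5 rises to a double bond, and C7-C6 is drawn triple on the left and double on the right. C7, C6 and C9 end as an allene, and S5 ends as a sulfoxide sulfur bearing O2. The product is drawn with a defined configuration at S5. At the transition state the reacting atoms form a ring of five atoms: S5, O2, C9, C6 and C7.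

With the structures in hand, the questions concern one saddle point and its height. How high is the barrier? How far does that number move when the level of theory changes on unchanged geometries? How far does it move in a continuum medium? And where does the step end, relative to the reactant? One saddle point can carry several correct barriers, and each has to be stated with its terms.

For this discussion, energies are given in electronic energy at ωB97M-V/def2-TZVP//B3LYP-D3(BJ)/def2-SVP in the gas phase, unless something else is named, and a barrier is counted from the reactant at its lowest located minimum. The calculation assigns the rearrangement a barrier of 23.5 kcal/mol in electronic energy above the reactant at its lowest located minimum at ωB97M-V/def2-TZVP//B3LYP-D3(BJ)/def2-SVP in the gas phase.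

The first variation is the level of theory. Keeping the structures of the saddle point and of the minima on both sides as B3LYP-D3(BJ)/def2-SVP gave them, the barrier in electronic energy above the reactant at its lowest located minimum in the gas phase is 21.6 kcal/mol at B3LYP-D3(BJ)/def2-SVP, 17.0 kcal/mol at B3LYP-D3(BJ)/def2-TZVP, 23.1 kcal/mol at ωB97X-D/def2-TZVP and 23.5 kcal/mol at ωB97M-V/def2-TZVP. Two of these figures can also be stated as shifts from the level that supplied the geometries. Set against B3LYP-D3(BJ)/def2-SVP, B3LYP-D3(BJ)/def2-TZVP//B3LYP-D3(BJ)/def2-SVP lowers the barrier, counted from the reactant at its lowest located minimum, by 4.6 kcal/mol, both in electronic energy in the gas phase. In the opposite sense, set against B3LYP-D3(BJ)/def2-SVP, ωB97X-D/def2-TZVP//B3LYP-D3(BJ)/def2-SVP raises the barrier, counted from the reactant at its lowest located minimum, by 1.5 kcal/mol, both in electronic energy in the gas phase.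

Continuum media come last, with two models for each of two solvents. Going from the gas phase to a conductor-like polarizable continuum model of acetonitrile at B3LYP-D3(BJ)/def2-SVP, in electronic energy, moves the barrier, counted from the reactant at its lowest located minimum, by 0.3 kcal/mol, which counts as about the same, and going from the gas phase to the SMD (solvation model based on density) continuum model of acetonitrile at B3LYP-D3(BJ)/def2-SVP, in electronic energy, moves the barrier, counted from the reactant at its lowest located minimum, by 0.2 kcal/mol, which counts as about the same. With the second solvent, going from the gas phase to a conductor-like polarizable continuum model of toluene at B3LYP-D3(BJ)/def2-SVP, in electronic energy, moves the barrier, counted from the reactant at its lowest located minimum, by 0.1 kcal/mol, which counts as about the same, and going from the gas phase to the SMD (solvation model based on density) continuum model of toluene at B3LYP-D3(BJ)/def2-SVP, in electronic energy, moves the barrier, counted from the reactant at its lowest located minimum, by 0.0 kcal/mol, which counts as about the same.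

What remains is where the step leads, from the sulfenate to the allenyl sulfoxide. The rearrangement has a -4.4 kcal/mol reaction energy in electronic energy between the minima at the two ends of the path at ωB97M-V/def2-TZVP//B3LYP-D3(BJ)/def2-SVP in the gas phase. The step also shows a 2.3 kcal/mol reaction energy in electronic energy between the minima at the two ends of the path at B3LYP-D3(BJ)/def2-SVP in the gas phase.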